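On the left of `CCC[C:5]#[N+:1][S-:6].C[C:8](CC(F)(F)F)=[O:4]>>CCC[C:5]1=[N:1][S:6][C@@:8](C)(CC(F)(F)F)[O:4]1` a propyl chain sits on C5, and C5 is bonded to N1, which carries a positive formal charge and is bonded in turn to S6, with a negative formal charge. The other partner has C8 doubly bonded to O4, and C8 carries a methyl group and a methylene that links it to a trifluoromethyl group. The two bonds that form are C5-O4 and S6-C8. C5-N1 is drawn triple on the left and double on the right, and O4-C8 drops to a single bond. The product is a ring of five atoms.

As drawn, from left to right, this step is a 1,3-dipolar cycloaddition of a nitrile sulfide to a carbonyl group.

How high is the barrier of this step? What happens to that height when the kind of energy changes, and when the count starts from another point?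

The level is ωB97M-V/def2-TZVP//B3LYP-D3(BJ)/def2-SVP in the gas phase, the energies are given in electronic energy and a barrier is counted from the separated molecules, unless something else is named. For this saddle point the calculation finds a barrier that comes to 3.4 kcal/mol in electronic energy above the separated molecules at ωB97M-V/def2-TZVP//B3LYP-D3(BJ)/def2-SVP in the gas phase.

What does zero-point energy make of this height? The step now has a barrier that comes to 4.7 kcal/mol in electronic energy with zero-point energy above the separated molecules at ωB97M-V/def2-TZVP//B3LYP-D3(BJ)/def2-SVP in the gas phase.

And enthalpy? Here the step shows a barrier that comes to 4.0 kcal/mol in enthalpy above the separated molecules at ωB97M-V/def2-TZVP//B3LYP-D3(BJ)/def2-SVP in the gas phase.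

Free energy comes next, and the first treatment is harmonic. The saddle point stands at a barrier that comes to 19.2 kcal/mol in free energy (harmonic, 1 atm) above the separated molecules at ωB97M-V/def2-TZVP//B3LYP-D3(BJ)/def2-SVP in the gas phase. The barrier, counted from the separated molecules, rises by 15.8 kcal/mol when free energy (harmonic, 1 atm) takes the place of electronic energy at B3LYP-D3(BJ)/def2-SVP in the gas phase.

A second treatment of the low modes is at hand. The calculation then arrives at a barrier that comes to 19.4 kcal/mol in free energy (low modes after Grimme, 1 atm) above the separated molecules at ωB97M-V/def2-TZVP//B3LYP-D3(BJ)/def2-SVP in the gas phase.

The standard state fixes the concentration at which every dissolved species is counted. What does a change of that reference do to the two free energies? The harmonic treatment yields a barrier that comes to 17.3 kcal/mol in free energy (harmonic, 1 M) above the separated molecules at ωB97M-V/def2-TZVP//B3LYP-D3(BJ)/def2-SVP in the gas phase. The treatment of the low modes yields a barrier that comes to 17.5 kcal/mol in free energy (low modes after Grimme, 1 M) above the separated molecules at ωB97M-V/def2-TZVP//B3LYP-D3(BJ)/def2-SVP in the gas phase.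

Where does the count begin? Up to here it began at the separated molecules. The two partners also meet in a complex, a minimum at the reactant end of the path. Counted from there, the step has a barrier that comes to 15.0 kcal/mol in electronic energy above the complex of the two partners at ωB97M-V/def2-TZVP//B3LYP-D3(BJ)/def2-SVP in the gas phase. The same saddle point also stands at a barrier that comes to 17.0 kcal/mol in free energy (low modes after Grimme, 1 atm) above the complex of the two partners at ωB97M-V/def2-TZVP//B3LYP-D3(BJ)/def2-SVP in the gas phase. Counted from the complex of the two partners the barrier in electronic energy at B3LYP-D3(BJ)/def2-SVP in the gas phase is 14.5 kcal/mol higher than counted from the separated molecules. The depth of the complex is no sharp number here: in a double-zeta basis close partners borrow each other's basis functions, and that lowers both the complex and the transition state by a few kcal/mol against the separated molecules.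

Where does the step lead? The path shows a -17.9 kcal/mol reaction energy in electronic energy between the minima at the two ends of the path at B3LYP-D3(BJ)/def2-SVP in the gas phase. The step has a -25.7 kcal/mol reaction energy in electronic energy between the minima at the two ends of the path at ωB97M-V/def2-TZVP//B3LYP-D3(BJ)/def2-SVP in the gas phase.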